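`CO[C:4]1=[N:7][C@H:9](C(=O)N(C)C)[CH2:8]1`

C8-C9, C8-C4, N7-C9 and C4-N7 are the bonds that have to change in `CO[C:4]1=[N:7][C@H:9](C(=O)N(C)C)[CH2:8]1>>CO[C:4](/[N:7]=[CH:9]\C(=O)N(C)C)=[CH2:8]`. Of these, C8-C9 breaks. C8-C4 rises to a double bond, and N7-C9 rises to a double bond. C4-N7 drops to a single bond. The reactant, `COC1=N[C@H](C(=O)N(C)C)C1`, is a four-membered ring of one nitrogen and three carbons, with one double bond in the ring, between carbon and nitrogen. The product, `C=C(/N=C\C(=O)N(C)C)OC`, has no ring at all: it is an open chain with two double bonds, one between carbon and carbon and one between carbon and nitrogen. The step drawn here, read from left to right, is a four-electron ring opening of a 1-azetine.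

The labelled reactant, `CO[C:4]1=[N:7][C@H:9](C(=O)N(C)C)[CH2:8]1`, lets the step be followed atom by atom. The ring runs from C4 to N7, on to C9, on to C8 and back to C4. C4 carries a methoxy group, attached through its oxygen, and has its double bond to N7. N7 carries no substituent. C9 carries one hydrogen and a dimethylamide group, attached through the carbonyl carbon, whose nitrogen bears two methyl groups; C9 is also the one stereocentre of the reactant as drawn. C8 is a methylene carbon, with two hydrogens and nothing else beyond its two ring neighbours. The bond that breaks therefore joins the unsubstituted methylene carbon C8 to the amide-bearing carbon C9, and the two substituted ring carbons, C4 and C9, are linked through N7.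

In the labelled product, `CO[C:4](/[N:7]=[CH:9]\C(=O)N(C)C)=[CH2:8]`, the same four atoms form a chain in the order C8, C4, N7, C9. C8 is now a terminal methylene group, doubly bound to C4, and C4 still carries the methoxy group. N7 links C4 to C9, and C9 still carries its hydrogen and the dimethylamide group. The stereocentre at C9 is gone; the product is drawn with C4 and the amide carbonyl carbon on the same side of the double bond between N7 and C9. In the transition state of the step, the amide carbonyl group is s-cis to the forming double bond between N7 and C9. Counted from the minimum at the reactant end of the path, the energies are electronic, at B3LYP-D3(BJ)/def2-SVP in the gas phase; how far a bond has come is measured by the share made of its change in Wiberg bond order from end to end of the path. The step has a barrier of 36.5 kcal/mol and a reaction energy of +8.2 kcal/mol. At the saddle point C8-C9 measures 2.18 Å (bond order 0.52). 49%: so far the breaking bond has come at the saddle point; over 284 steps of the class, computed alike, the median is 46%, and the middle eight tenths run from 44% to 50%: this step lies at the upper edge of that span, within a point of its end. Cut in two at their median reaction energy, -6.2 kcal/mol, these steps part so: the more downhill half has its saddle points at a median of 45%, the other half at 47%: in this class the bonds have come less far at the saddle points of the more downhill steps; this step is of the less downhill half. Beside two other classes computed alike, from the most downhill on, each with its median reaction energy and the median of how far the bonds have come at its saddle points: a 1,3-dipolar cycloaddition of a nitrile sulfide to an alkyne, 205 steps: -75.4 kcal/mol, 18%; a 1,3-dipolar cycloaddition of a nitrone to an alkene, 415 steps: -20.9 kcal/mol, 39%; this step's class, 284 steps: -6.2 kcal/mol, 46%. On a next step of this step's class allow for 4 points to either side of the class's median: eight of ten or more of its steps lie within that; less far the more downhill that next step is.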